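`Fc1cccc([CH2:2][CH2:5][O:6][CH:3]=[O:7])c1`

C2 is the benzylic carbon: it carries H2 and the aryl ring with its fluorine, and it is joined to C5. C5 is a methylene carbon bearing the ester oxygen O6. O6 is joined to the formyl carbon C3, and C3 carries the carbonyl oxygen O7. The reaction as drawn: `Fc1cccc([CH2:2][CH2:5][O:6][CH:3]=[O:7])c1>>[OH:7][CH:3]=[O:6].Fc1cccc([CH:2]=[CH2:5])c1`. As drawn, from left to right, this step is an ester pyrolysis (syn elimination of an acid from a carboxylic or carbonic ester).

Reading off the drawing: H2-O7 forms, H2-C2 breaks and C5-O6 breaks. C2-C5 rises to a double bond, O6-C3 rises to a double bond, and C3-O7 drops to a single bond.

The forecaster expected all of this to run in one stage through a single cyclic transition state. It reasoned that the aryl ring would stabilise the carbanionic or radical character developing at C2 and that the ring fluorine would ease the departure of H2. The forecaster expected H2-C2 to change before H2-O7, because the hydrogen should leave carbon before it settled on oxygen. The forecaster thought that scission of C5-O6 would have to progress significantly, and it judged the transition state to be central. The forecaster assumed that an ester of this kind would need strong heating, and that conjugation of the new double bond with the ring would lower the cost only slightly.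

Now along the path, conventions first: barriers are counted from the minimum at the reactant end of the path; unless something else is named they are given in electronic energy, in the gas phase, at B3LYP-D3(BJ)/def2-SVP. Bond orders are Wiberg bond orders in the IAO basis and charges are IAO charges.

Start with H2 on C2 and with C5-O6: 1% into the stretch of the path in which the bonds change, the electronic energy at B3LYP-D3(BJ)/def2-SVP in the gas phase stands at 12.6 kcal/mol above the minimum at the reactant end of the path; H2-O7 is 1.84 Å long (bond order 0.04), H2-C2 is 1.09 Å long (0.87), C5-O6 is 1.55 Å long (0.87).

Where does the transition state lie? The transition state lies at 54% of the stretch of the path in which the bonds change. Look at H2 between C2 and O7, and at C5-O6: 54% into the stretch of the path in which the bonds change, the electronic energy at B3LYP-D3(BJ)/def2-SVP in the gas phase stands at 44.7 kcal/mol above the minimum at the reactant end of the path; H2-O7 is 1.26 Å long (bond order 0.40), H2-C2 is 1.36 Å long (0.41), C5-O6 is 1.92 Å long (0.43). Turning to position: the blind forecast that the transition state would be central holds: judged by how far the bond changes have come at the transition state, 54% on average (under 40% early, over 60% late), the transition state is central; the per cent of the stretch says where it lies on the way, which is another measure.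

Do H2-O7, H2-C2 and C5-O6 change one after the other or together? H2-C2 reaches half of its change at 52% of the stretch of the path in which the bonds change, C5-O6 reaches half of its change at 53% of that stretch, and H2-O7 reaches half of its change at 54% of that stretch. H2-C2 and C5-O6 are about equally far along at the transition state. At the transition state, C5-O6 and H2-O7 are about equally far along. As for the sequence, the blind forecast that H2-C2 would change before H2-O7 along the path stays open: the calculation does not settle it.

How high is the saddle point? The calculation gives a barrier in electronic energy above the minimum at the reactant end of the path at ωB97M-V/def2-TZVP//B3LYP-D3(BJ)/def2-SVP in the gas phase that comes to 48.9 kcal/mol. For the path itself, the figure is a barrier in electronic energy above the minimum at the reactant end of the path at B3LYP-D3(BJ)/def2-SVP in the gas phase that comes to 44.7 kcal/mol. The blind forecast of 43.0 kcal/mol for the barrier in electronic energy above the minimum at the reactant end of the path at B3LYP-D3(BJ)/def2-SVP in the gas phase was 1.7 kcal/mol too low, which counts as a hit.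

The blind forecast that the path would run in one stage holds: the path runs in one stage.

Then the same three bonds, H2-O7, H2-C2 and C5-O6: 94% into the stretch of the path in which the bonds change, the electronic energy at B3LYP-D3(BJ)/def2-SVP in the gas phase stands at 25.7 kcal/mol above the minimum at the reactant end of the path; H2-O7 is 0.98 Å long (bond order 0.76), H2-C2 is 1.83 Å long (0.07), C5-O6 is 2.19 Å long (0.09). At 94% of that stretch the path is not yet at its end: the energy there lies 17.6 kcal/mol above the minimum at the product end of the path. The step has a reaction energy of 8.1 kcal/mol in electronic energy between the minima at the two ends of the path at B3LYP-D3(BJ)/def2-SVP in the gas phase.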